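The forecaster could see the two structures and the list of bonds that change; every number of the calculation stayed hidden from it. Partner A is `[N-:2]=[N+:7]=[N:5]Cc1ccccc1`, which bears N2, N5 and N7, and partner B is `C[C:8]1=[CH:4]C1`, which bears C4 and C8. In partner A, N5 carries the benzyl group and N2 is the end nitrogen of the chain. In partner B, C8 carries the methyl group and C4 carries a hydrogen, and these two carbons share the double bond of the three-membered ring. Two bonds form, N5-C8 and N2-C4, and they close a five-membered ring on the old three-membered ring.

The forecaster reasoned that turning the two ring carbons from trigonal to tetrahedral would release a great deal of energy. It judged the benzyl group a plain alkyl substituent, so partner A should behave as an ordinary dipole. The barrier should therefore lie well beneath that of an ordinary alkene meeting an azide. The forecaster mistook N2 for the nucleophilic end of the chain, which in an azide is the substituted nitrogen, here N5, and it expected C4 to be the better acceptor. N5 would have to reach C8, which should be shielded by the methyl group. The forecaster concluded that N2-C4 should be clearly shorter than N5-C8 at the transition state, and that both should still be long. It expected an early transition state, reached before the ring carbons had pyramidalized much.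

Now the optimised saddle point. It has a single imaginary frequency of 398i cm-1, and the path has a single stage. On the side of the benzyl nitrogen, the calculation has N5-C8 measuring 2.29 Å at the transition state. The forecast of 2.40 Å for N5-C8 was 0.11 Å too long, which counts as a hit. On the side of N2, the structure has N2-C4 measuring 2.22 Å. The forecast of 2.18 Å for N2-C4 was 0.04 Å too short, which counts as a hit. N5-C8 at the transition state, 2.29 Å, is longer than N2-C4, 2.22 Å. The finished ring carries N5-C8 measuring 1.44 Å at the product end of the path and N2-C4 measuring 1.44 Å.

Next comes the energy of getting there. What follows is electronic energy at ωB97M-V/def2-TZVP on geometries from B3LYP-D3(BJ)/def2-SVP in the gas phase wherever nothing else is named, with each barrier counted from the complex of the two partners. Counted from the separated molecules, the calculation gives a barrier of 9.6 kcal/mol in electronic energy above the separated molecules at B3LYP-D3(BJ)/def2-SVP in the gas phase. From the complex, the climb comes to a barrier of 19.3 kcal/mol in electronic energy above the complex of the two partners at ωB97M-V/def2-TZVP//B3LYP-D3(BJ)/def2-SVP in the gas phase. The blind forecast of 16.0 kcal/mol for the barrier in electronic energy above the complex of the two partners at ωB97M-V/def2-TZVP//B3LYP-D3(BJ)/def2-SVP in the gas phase was 3.3 kcal/mol too low. The whole step carries a -51.9 kcal/mol reaction energy in electronic energy between the minima at the two ends of the path at ωB97M-V/def2-TZVP//B3LYP-D3(BJ)/def2-SVP in the gas phase.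

Where does the energy go at the saddle point? The electronic distortion energy of partner A at B3LYP-D3(BJ)/def2-SVP in the gas phase, 16.7 kcal/mol, is larger than that of partner B, 6.5 kcal/mol. Against that cost stands an electronic interaction energy of -13.7 kcal/mol between the two distorted partners at the transition state at B3LYP-D3(BJ)/def2-SVP in the gas phase. Turning to the orbitals, the gap from the HOMO of partner B to the LUMO of partner A at B3LYP-D3(BJ)/def2-SVP, 5.6 eV, is smaller than the gap from the HOMO of partner A to the LUMO of partner B at B3LYP-D3(BJ)/def2-SVP, 7.3 eV.

How far has the bonding come? By bond order is meant the Wiberg bond order in the IAO basis, by charge the IAO charge, at B3LYP-D3(BJ)/def2-SVP. Between the two molecules, partner A has taken up 0.03 e of charge at the transition state, and partner B has given up 0.03 e of charge at the transition state. The new bonds stand at N5-C8 with a bond order of 0.23 at the transition state and N2-C4 with a bond order of 0.28. In the old framework, the structure keeps N5-N7 with a bond order of 1.46, C8-C4 with a bond order of 1.58 and N2-N7 with a bond order of 2.12. N5-C8 has made 23% of its change in bond order, and N2-C4 has made 26% of its change in bond order. At the transition state, N2-C4 and N5-C8 are about equally far along. The two forming bonds have made 25% of their change in bond order on average at the transition state. The blind forecast that the transition state would be early holds: this is an early transition state.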